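Let us put the step on the board: `CCC[C:7]#[N+:9][CH-:4][C:6](C(F)(F)F)=[CH2:2]>>CCC[C:7]1=[N:9][CH:4]=[C:6](C(F)(F)F)[CH2:2]1`. We begin with what has to be made and what has to be broken. One bond has to be made, C7-C2, and the drawing marks none that is cut apart. Around that new bond the drawn bond types shift: C7-N9 goes from a triple bond to a double bond, C6-C2 drops to a single bond, and C4-C6 rises to a double bond.

On the left, C7 carries the propyl chain and is triply bonded to N9, which bears a formal plus charge. N9 is joined to C4, a carbon with one hydrogen and a formal minus charge, and C4 is joined to C6, which carries the trifluoromethyl group and a double bond to the methylene end, C2. So the open chain runs C7, N9, C4, C6, C2, and its two ends are the atoms that meet. On the right the formal charges are gone. The molecule drawn there holds a five-membered ring.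

The step drawn here, read from left to right, is a 1,5-electrocyclisation of a C-vinyl nitrile ylide.

Now we want to follow the path, and we fix how we count along it: unless something else is named, barriers are counted from the minimum at the reactant end of the path and given in electronic energy, in the gas phase, at B3LYP-D3(BJ)/def2-SVP. For the bonds, charges are IAO charges and bond orders are Wiberg bond orders in the IAO basis.

We look at C7 and C2: the point at 2% of the stretch of the path in which the bonds change has an electronic energy at B3LYP-D3(BJ)/def2-SVP in the gas phase of 9.2 kcal/mol above the minimum at the reactant end of the path, with 2.81 Å for C7-C2 (bond order 0.15).

Where does the transition state lie? 34% of the stretch of the path in which the bonds change lies before the transition state.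

How high does it stand? The climb comes out as a 13.1 kcal/mol barrier in electronic energy above the minimum at the reactant end of the path at B3LYP-D3(BJ)/def2-SVP in the gas phase. Beside it stands a 10.3 kcal/mol barrier in electronic energy above the minimum at the reactant end of the path at ωB97M-V/def2-TZVP//B3LYP-D3(BJ)/def2-SVP in the gas phase.

What separates C7 and C2 at that top? The point at 34% of the stretch of the path in which the bonds change has an electronic energy at B3LYP-D3(BJ)/def2-SVP in the gas phase of 13.1 kcal/mol above the minimum at the reactant end of the path, with 2.44 Å for C7-C2 (bond order 0.33).

And how far has the bond change come at the transition state? Judged by how far the bond change has come at the transition state, 25% (under 40% early, over 60% late), the transition state is early; the per cent of the stretch says where it lies on the way, which is another measure. Along the path the bonds change in one stage.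

Where on the stretch does C7-C2 reach the midpoint of its change? C7-C2 reaches half of its change at 53% of the stretch of the path in which the bonds change.

Next we read C7-C2 again: the point at 96% of the stretch of the path in which the bonds change has an electronic energy at B3LYP-D3(BJ)/def2-SVP in the gas phase of 25.6 kcal/mol below the minimum at the reactant end of the path, with 1.69 Å for C7-C2 (bond order 0.94).

From the point at 96% of that stretch the energy has 16.0 kcal/mol yet to fall to the minimum at the product end of the path. For the step as a whole we have a reaction energy that comes to -41.6 kcal/mol in electronic energy between the minima at the two ends of the path at B3LYP-D3(BJ)/def2-SVP in the gas phase. B3LYP-D3(BJ)/def2-SVP puts this step's reaction energy too high: on the same geometries ωB97M-V/def2-TZVP gives -50.6 kcal/mol.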